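As drawn, the reacting atoms lie on a chain of three carbons, with hydroxyl groups on both reacting carbons and on the reacting nitrogen: `C[C@H:4]([OH:5])[C:8](O)(O)[NH:2]O>>C[C@@H:4]([NH:2]O)[C:8](O)(O)[OH:5]`. This step is classed by the bonds that change in it: a carbon-nitrogen bond forms, a carbon-oxygen bond forms, a carbon-nitrogen bond breaks and a carbon-oxygen bond breaks; the other members are steps that start from one molecule, taken from two public data sets and computed anew, that share this pattern. Membership goes by the changing bonds and by which of them share an atom, not by what else the molecule bears; the largest member has 10 non-hydrogen atoms. In the reactant, C4 is a stereocentre bearing a methyl group, one hydrogen, the hydroxyl oxygen O5 and the neighbouring carbon C8. C8 carries two further hydroxyl groups and the nitrogen N2. N2 has one hydrogen and a hydroxyl group of its own, and with these it forms a hydroxyamino group on C8. The step exchanges O5 and N2 between the two neighbouring carbons: C4-O5 breaks, C8-N2 breaks, C4-N2 forms and C8-O5 forms. At the saddle point, C4, O5, C8 and N2 make up a ring of four atoms. In the product, C4 holds the hydroxyamino group, with the opposite drawn sense of chirality at that centre, and C8 holds three hydroxyl groups. The product is an isomer of the reactant, and neither structure bears a formal charge. Both barriers are electronic energies in the gas phase, counted from the minimum at the reactant end of the path, on geometries from B3LYP-D3(BJ)/def2-SVP. At B3LYP/def2-SVP this step's barrier is 80.5 kcal/mol, at B3LYP-D3(BJ)/def2-SVP 80.2 kcal/mol: a move by -0.3 kcal/mol. Its class, 107 steps computed alike, has a median of -0.2 kcal/mol for that change, with eight of ten from -0.8 kcal/mol to +0.3 kcal/mol: this step lies inside that span. The class's median move is small, -0.2 kcal/mol, so it is the allowance that counts; take the barrier at B3LYP/def2-SVP of a next step computed alike and add the median of its class; the barrier at B3LYP-D3(BJ)/def2-SVP should lie within 0.6 kcal/mol of that: of the steps counted, eight of ten or more bear that out. If nothing is added, this step's barrier at B3LYP/def2-SVP is 0.3 kcal/mol off the one at B3LYP-D3(BJ)/def2-SVP; with the median added the sum reads 80.3 kcal/mol and misses by 0.1 kcal/mol: within the allowance. This step belongs to the 107 steps counted.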